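`N[CH:3]=[CH2:4].[H]/N=[CH:6]\C(=C)C=O`

Study note on a ring of four reacting atoms at the saddle point, C3, C4, H6 and C6, in this step: `N[CH:3]=[CH2:4].[H]/N=[CH:6]\C(=C)C=O>>[H]/N=[C:6](/C(=C)C=O)[CH:3](N)[CH3:4]`. What changes in this step is this: a carbon-carbon bond forms, a carbon-hydrogen bond forms, a carbon-hydrogen bond breaks and a carbon-carbon double bond becomes a single bond; the class of this step holds steps that start from two molecules, taken from a public data set and computed anew, that share one pattern of such changes with it. For the class it counts which bonds change and which of them share an atom, nothing else in the molecules; no member has more than 10 non-hydrogen atoms.

Now the two partners. One molecule, `N[CH:3]=[CH2:4]`, is ethene with an amino group on one end: C3 carries that amino group and one hydrogen, and C4 is the methylene end of the double bond C3-C4. The other molecule, `[H]/N=[CH:6]\C(=C)C=O`, has its reacting atoms at an imine carbon: C6 is double-bonded to a nitrogen that bears a hydrogen, it carries H6, and it is joined to a carbon that holds a methylene group and an aldehyde group. At C6, one bond is lost and one new bond appears: C6-H6 breaks and C3-C6 forms, which links the two molecules. H6 ends up on the methylene end of the other partner, where C4-H6 forms. C3-C4 drops to a single bond, and each carbon of the old double bond has taken on one new partner. New in the product, `[H]/N=[C:6](/C(=C)C=O)[CH:3]([CH3:4])N`, is the link C3-C6: C3 now bears the amino group, a hydrogen, C6 and a methyl group, which is C4 with the former H6 among its three hydrogens, and C6 bears C3 where H6 stood.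

In this class two molecules meet at the saddle point; its barriers here are measured from the separated molecules, at B3LYP-D3(BJ)/def2-SVP, on that level's own geometries and harmonic frequencies, each gas ideal at 1 atm, 298.15 K. To reach a free energy of activation the electronic barrier is corrected for zero-point energy, for thermal enthalpy and, through minus the temperature times its change, for entropy. This step's barrier: 69.9 kcal/mol in electronic energy, 80.3 kcal/mol in free energy; the correction is +10.4 kcal/mol. By itself the entropy term is +12.6 kcal/mol: two molecules that moved freely are one unit at the saddle point, and that motion is now vibration. 72 of this class's steps give a median correction of +12.5 kcal/mol; their middle four fifths span +10.0 kcal/mol to +14.5 kcal/mol; the step told here lies inside that range. With only the electronic barrier of a further step in hand: add 12.5 kcal/mol, keep 2.5 kcal/mol as margin; at least four of five counted steps lay inside. Checked on this step itself: 82.4 kcal/mol from the rule, 80.3 kcal/mol from the calculation, a distance of 2.1 kcal/mol, inside the margin.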